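The reaction as drawn: `C/[N:1]=[C:6](\C)[CH-:2][N+:5]#[C:9]C(F)(F)F>>C[n:1]1[c:6](C)[cH:2][n:5][c:9]1C(F)(F)F`. The step drawn here, read from left to right, is a ring closure of a C-imidoyl nitrile ylide to an imidazole. One bond has to be made, C9-N1, and the drawing has none that breaks. The left-hand molecule is an open chain, neutral overall, with two formal charges: a minus on C2, which bears one hydrogen, and a plus on N5. Along the chain run N1, C6, C2, N5 and C9. N1 is the imine nitrogen and carries a methyl group; it is double-bonded to C6, which carries a second methyl group. C9, the nitrile carbon, is triple-bonded to N5 and carries the trifluoromethyl group. C9-N1 closes a five-membered ring. The right-hand molecule is that ring, an imidazole with no formal charges, in which N5 is the ring nitrogen that bears no group. Written with alternating bonds, C2-C6 rises to a double bond and C6-N1 drops to a single bond, while C9-N5, triple on the left, is a double bond on the right. Every barrier is taken from the reactant at its lowest located minimum; all barriers rest on electronic energies from B3LYP-D3(BJ)/def2-SVP; the structures are the gas-phase ones throughout, and a solvent model is laid on them in single-point calculations. This step has a barrier of 3.0 kcal/mol in the gas phase and one of 3.1 kcal/mol in a conductor-like polarizable continuum model of acetonitrile; the shift with the change of medium is +0.1 kcal/mol. Taking the 64 counted steps of the class together, the same change of medium shifts the barrier by +0.9 kcal/mol in the median, and by +0.4 kcal/mol to +1.3 kcal/mol in eight of ten; this step is one of the counted; it lies below that span. If a further step of this class is in question, the barrier in the gas phase plus 0.9 kcal/mol serves as the estimate of the one in the conductor-like model of acetonitrile, the margin being 0.5 kcal/mol, the span's greatest distance from the median; such a margin leaves the continuum model's own error aside; more than half of the median shift is margin here (0.5 kcal/mol of 0.9 kcal/mol): the direction carries to a further step, the size much less so. On the present step 3.0 kcal/mol plus 0.9 kcal/mol comes out at 3.9 kcal/mol; the calculation in the conductor-like model of acetonitrile gives 3.1 kcal/mol; the gap, 0.8 kcal/mol, lies outside the margin; with nothing added the gap would be 0.1 kcal/mol: on this step the rule does worse than leaving the barrier as it is.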